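`C[n:8]1[n:4][n:9][c:1](-c2ccc(C(F)F)cc2)[n:6]1`

As drawn, a methyl group sits on N8 and an aryl group sits on C1, and these are the two substituents of the reactant ring. The aryl group is a phenyl ring joined to C1 through one of its carbons. It carries a difluoromethyl group at the para position, so that group stands on the phenyl ring and on no atom of the heterocycle. The reactant, `C[n:8]1[n:4][n:9][c:1](-c2ccc(C(F)F)cc2)[n:6]1`, is a tetrazole: a five-membered ring of four nitrogen atoms and one carbon atom. Going round the ring, N8 is bonded to N4, N4 to N9, N9 to C1, C1 to N6, and N6 back to N8. N6 thus lies between the two substituted atoms, while N4 and N9 are the neighbouring pair that carry no substituent. With labels on the reacting atoms, the reaction is `C[n:8]1[n:4][n:9][c:1](-c2ccc(C(F)F)cc2)[n:6]1>>C[N-:8][N+:6]#[C:1]c1ccc(C(F)F)cc1.[N:4]#[N:9]`. The ring opens at two places: C1-N9 breaks and N8-N4 breaks. N4 and N9 stay joined to each other and leave as dinitrogen, `[N:4]#[N:9]`, in which N4-N9 is drawn as a triple bond. What remains is the nitrile imine `C[N-:8][N+:6]#[C:1]c1ccc(C(F)F)cc1`, an open chain running from N8 through N6 to C1, in which C1-N6 is drawn as a triple bond. N6 keeps both of its neighbours and bears a formal positive charge, and N8 bears a formal negative charge. The methyl group stays on N8, at one end of the chain. The aryl group, with its difluoromethyl group, stays on C1, at the other end. Neither group has a bond that changes, and the step as drawn joins no atoms that were unbonded in the reactant. This reaction's class has a card, which rests on 39 reactions of our own computing; each is, as drawn, a loss of dinitrogen from a 2,5-disubstituted tetrazole to a nitrile imine, and has a path that joins its two ends; all of them have an acceptor group, an alkyl group or a substituted alkyl group as their varied group. A barrier counts from the minimum at the reactant end of the path; all energies are electronic, at ωB97M-V/def2-TZVP//B3LYP-D3(BJ)/def2-SVP in the gas phase. The card's barriers have a median of 51.5 kcal/mol; eight of ten lie between 45.7 kcal/mol and 52.9 kcal/mol. How far such an estimate carries, the members show: left out in turn and given the median of the others, they are missed by 2.3 kcal/mol on the mean; for 79% of them the estimate lies within two kcal/mol. Made without this reaction, the estimate is 51.4 kcal/mol. Its calculated barrier is 52.3 kcal/mol. This barrier lies inside the span in which eight of ten of the card's barriers lie. The estimate is 0.9 kcal/mol too low; this miss is smaller than the card's mean error, 2.3 kcal/mol. At the saddle point, for C1-N9 the card's middle eight tenths run from 1.78 Å to 1.83 Å, the card's estimate is 1.81 Å, the calculated length 1.83 Å; for N8-N4 the card's middle eight tenths run from 2.13 Å to 2.26 Å, the card's estimate is 2.16 Å, the calculated length 2.18 Å. As judged by how far its bonds have changed, the saddle point is late.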